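`C[C:4]1=[C:8](c2ccco2)[C@H:5]2CC[C@@H:3]1[C:1]2=[O:6]>>C[C:4]1=[CH:3]CC[CH:5]=[C:8]1c1ccco1.[C-:1]#[O+:6]`

`C[C:4]1=[C:8](c2cccc(F)c2)[C@@H:5]2CC[C@H:3]1[C:1]2=[O:6]>>C[C:4]1=[CH:3]CC[CH:5]=[C:8]1c1cccc(F)c1.[C-:1]#[O+:6]`

The two reactions drawn here belong to one class: read from left to right, each is a cheletropic loss of carbon monoxide from a cyclic ketone to a diene.

What stays the same in the 2-furyl member and the 3-fluorophenyl member is the skeleton: each reactant is a bridged bicyclic ketone built on a six-membered carbon ring that carries one carbon-carbon double bond and two methylene groups. The carbonyl carbon C1, double-bonded to O6, forms a one-atom bridge between the ring atoms C3 and C5, and each of these two atoms bears one hydrogen. The ring double bond runs between C4 and C8, and C4 bears a methyl group. In both reactions C5-C1 and C3-C1 break, and no bond forms between atoms that were apart. C1 departs with O6 as carbon monoxide, the second product; C1-O6 is drawn double in the ketone and triple in that product. In the ring that remains, C5-C8 rises to a double bond, C4-C3 rises to a double bond, and C8-C4 drops to a single bond, which gives a cyclohexadiene. The one group that is changed stands on C8. In the 2-furyl member it is a furan ring joined through the carbon beside its ring oxygen; in the 3-fluorophenyl member it is a phenyl ring with fluorine meta to the bond to C8. C8 is the direct neighbour of C5, one of the two atoms that lose their bond to C1.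

The zero of both barriers is the reactant at its lowest located minimum; each structure is the one optimised in the gas phase, and the solvent model is laid on it by a single point; two barriers that lie 1.0 kcal/mol or less apart count as too close to call; all barriers here are electronic energies from one level, B3LYP-D3(BJ)/def2-SVP.

In the gas phase the calculation gives 37.7 kcal/mol for the 2-furyl member and 36.5 kcal/mol for the 3-fluorophenyl member; between the two lies a gap of 1.2 kcal/mol, the 3-fluorophenyl member being the lower.

The 2-furyl member comes to a barrier of 38.8 kcal/mol in a conductor-like polarizable continuum model of toluene, the 3-fluorophenyl member to one of 37.7 kcal/mol; the gap is 1.1 kcal/mol, and the lower barrier is the 3-fluorophenyl member's.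

Going from the gas phase to the conductor-like model of toluene, the barrier of the 2-furyl member moves by +1.1 kcal/mol, that of the 3-fluorophenyl member by +1.2 kcal/mol: the gap (the 3-fluorophenyl member's barrier less the 2-furyl member's) goes from -1.2 kcal/mol to -1.1 kcal/mol and so moves by 0.1 kcal/mol.

Taking the counted pairs of the class together, 320 pairs of 264 reactions, a single barrier moves by a median of 1.1 kcal/mol, the gap of a pair by a median of 0.1 kcal/mol, signs left aside; eight of ten gaps keep within 0.3 kcal/mol; 131 of the pairs have a gap that is called in the gas phase: in the conductor-like model of toluene the order is kept in 122 of these, turned round in none and too close to call in 9; the count holds this pair too.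

With a further pair of the class in view, the gap in the conductor-like model of toluene is estimated as the gap in the gas phase, plus or minus 0.3 kcal/mol in eight cases of ten; a single barrier is another matter: its median move, 1.1 kcal/mol, is at least twice the gap's, 0.1 kcal/mol; these numbers leave aside how near the continuum model comes to the truth.

The gap of this pair moves by 0.1 kcal/mol, which lies within the 0.3 kcal/mol of eight in ten; and the order stands: the lower barrier is the 3-fluorophenyl member's in the gas phase and in the conductor-like model of toluene.

How often such an estimate holds was counted on some computed cases of the class; for further cases it may hold less often.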